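Exam question: follow the reaction `C[c:7]1oc(=O)[cH:3][cH:6][cH:5]1.OC[C:8]#[CH:1]>>C[C@@:7]12OC(=O)[C@@H:3]([CH:6]=[CH:5]1)[CH:1]=[C:8]2CO` along its path from the reactant end to the product end.

Two bonds have to be made, C3-C1 and C7-C8, and the drawing marks none as broken. The ring of `C[c:7]1oc(=O)[cH:3][cH:6][cH:5]1` has six atoms, five carbons and one oxygen. In it, C3 is the ring carbon next to the carbonyl carbon, and C7 is the ring carbon that carries the methyl group and is joined to the ring oxygen. C5 and C6 stand between C7 and C3 on the other side of the ring and carry one hydrogen each. In `OC[C:8]#[CH:1]`, C1 is the hydrogen-bearing end of the triple bond, and C8 is the end that carries the hydroxymethyl group. The new links therefore join C3 to the hydrogen-bearing end and C7 to the substituted end.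

The drawn bonds next to these links change as well. C3-C6 drops to a single bond, C5-C7 drops to a single bond, C6-C5 rises to a double bond, and C1-C8 drops to a double bond. In `C[C@@:7]12[CH:5]=[CH:6][C@@H:3]([CH:1]=[C:8]1CO)C(=O)O2`, the carbonyl carbon and the ring oxygen form a bridge between C3 and C7. C3 is bonded there to C1, C6 and the carbonyl carbon, while C7 is bonded to the methyl group, the ring oxygen, C5 and C8.

As drawn, from left to right, this step is a Diels-Alder reaction of a 2-pyrone with an alkyne.

Charges are IAO charges and bond orders are Wiberg bond orders in the IAO basis. What follows is electronic energy at B3LYP-D3(BJ)/def2-SVP in the gas phase wherever nothing else is named, with each barrier counted from the complex of the two partners.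

The atoms to watch are C3 and C1 on one side, C7 and C8 on the other. 24% into the stretch of the path in which the bonds change, the electronic energy at B3LYP-D3(BJ)/def2-SVP in the gas phase stands at 23.0 kcal/mol above the complex of the two partners; C3-C1 is 2.36 Å long (bond order 0.16), C7-C8 is 2.46 Å long (0.14).

Where does the transition state lie? The transition state comes at 42% of the stretch of the path in which the bonds change.

How high does it stand? The calculation puts the climb at a 27.0 kcal/mol barrier in electronic energy above the complex of the two partners at B3LYP-D3(BJ)/def2-SVP in the gas phase. Beside it stands a 29.4 kcal/mol barrier in electronic energy above the complex of the two partners at ωB97M-V/def2-TZVP//B3LYP-D3(BJ)/def2-SVP in the gas phase.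

How far have the bond changes come at that saddle point? Judged by how far the bond changes have come at the transition state, 34% on average (under 40% early, over 60% late), the transition state is early; the per cent of the stretch says where it lies on the way, which is another measure. The path has a single stage.

On the product side of the saddle point, the bonds to look at are again C3-C1 and C7-C8. 96% into the stretch of the path in which the bonds change, the electronic energy at B3LYP-D3(BJ)/def2-SVP in the gas phase stands at 17.1 kcal/mol below the complex of the two partners; C3-C1 is 1.63 Å long (bond order 0.93), C7-C8 is 1.68 Å long (0.89).

At 96% of that stretch the path is not yet at its end: the energy there lies 11.2 kcal/mol above the minimum at the product end of the path. The step as a whole has a -28.3 kcal/mol reaction energy in electronic energy between the minima at the two ends of the path at B3LYP-D3(BJ)/def2-SVP in the gas phase.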